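`Brc1ccc(/[CH:3]=[CH:9]\[O:1][CH2:6][CH:8]=[CH2:4])cc1`

Two bonds carry this rearrangement, and a sceptic wants each pinned down by its atoms. C3-C4 forms, and O1-C6 breaks. The starting molecule is `Brc1ccc(/[CH:3]=[CH:9]\[O:1][CH2:6][CH:8]=[CH2:4])cc1`, and what comes out is `Brc1ccc([C@H:3]([CH2:4][CH:8]=[CH2:6])[CH:9]=[O:1])cc1`.

What else do the drawings demand? C9-O1 rises to a double bond and gives the aldehyde group. C6-C8 rises to a double bond as well. C3-C9 drops to a single bond, and C8-C4 drops to a single bond. Tracing the atoms O1, C6, C8, C4, C3 and C9 round, each is joined to the next once the new link is counted. The reacting atoms form a ring of six atoms at the transition state, in the chair shape. The bromine-bearing aryl group stays attached to C3 throughout and takes no part in the list of changing bonds.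

The drawings leave several things open. Do the making and the breaking go hand in hand, or does one bond run ahead of the other? Where along the way does the transition state lie? How high is the barrier? None of these can be read off a drawing, and each needs a number.

Before any number is quoted, its meaning has to be fixed. On the bonds: by bond order is meant the Wiberg bond order in the IAO basis, by charge the IAO charge. On the energies: what follows is electronic energy at B3LYP-D3(BJ)/def2-SVP in the gas phase wherever nothing else is named, with each barrier counted from the minimum at the reactant end of the path.

Start at the reactant end and look at the two ends that must meet, C3 and C4, and at the ether link from O1 to C6. In the calculation, at 4% of the stretch of the path in which the bonds change the electronic energy at B3LYP-D3(BJ)/def2-SVP in the gas phase is 13.1 kcal/mol above the minimum at the reactant end of the path, with C3-C4 at 2.76 Å (bond order 0.04), O1-C6 at 1.53 Å (0.83).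

Where on the path does the transition state lie? As computed, the transition state comes at 39% of the stretch of the path in which the bonds change. The optimised saddle point corresponds to a barrier of 25.2 kcal/mol in electronic energy above the minimum at the reactant end of the path at B3LYP-D3(BJ)/def2-SVP in the gas phase. A sceptic asks at once whether a second method gives the same height; on the same geometry it yields a barrier of 31.3 kcal/mol in electronic energy above the minimum at the reactant end of the path at ωB97M-V/def2-TZVP//B3LYP-D3(BJ)/def2-SVP in the gas phase.

Now move on past the top toward the product end, and look again at the same two distances and their bond orders. How much is left of the old link to oxygen there, and how much of the new carbon-carbon link is in place? On this side of the path, at 73% of the stretch of the path in which the bonds change the electronic energy at B3LYP-D3(BJ)/def2-SVP in the gas phase is 14.7 kcal/mol above the minimum at the reactant end of the path, with C3-C4 at 2.03 Å (bond order 0.63), O1-C6 at 2.37 Å (0.09).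

That leaves the question of sequence, which needs the whole path and not single points. The bond orders followed from end to end give the answer: along the path C3-C4 lags behind O1-C6.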